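Exam question: how high is the barrier of the step below, and how does that number depend on where the count starts and on the level of theory?

The reaction as drawn is `C/[CH:8]=[S+:7]/[O-:4].CC(C)C(=O)[CH:5]=[CH2:6]>>CC(C)C(=O)[C@H:5]1[C@H:8](C)[S:7][O:4][CH2:6]1`. In the first partner, C8 carries a methyl group and a double bond to S7, and S7 carries O4. S7 bears a formal positive charge and O4 a formal negative one. In the second partner, C5 bears the isopropyl ketone group and C6 is a methylene end. C8-C5 and O4-C6 form, while C8-S7 and C5-C6 each drop to a single bond. The product holds a ring of five atoms: S7, O4, C6, C5 and C8.

As drawn, from left to right, this step is a 1,3-dipolar cycloaddition of a sulfine (a thiocarbonyl oxide) to an alkene.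

The forecaster reasoned that the ketone on C5 would make C6 the electron-poor end of the alkene. It thought that O4 would be the more nucleophilic terminus and would suit C6. The forecaster judged the sulfine a poor dipole that would be reluctant to bend toward the alkene. It expected that reluctance to raise the barrier.

For the energy of the step, the forecaster reasoned that a weak carbon-sulfur pi bond and the alkene pi bond would give way to a carbon-carbon and a carbon-oxygen single bond. It expected the charge separation of the dipole to be quenched as well. A weak sulfur-oxygen single bond should count against this, but the forecaster still expected a clearly exothermic step.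

Turning to the numbers, the level is ωB97M-V/def2-TZVP//B3LYP-D3(BJ)/def2-SVP in the gas phase and the energies are given in electronic energy, unless something else is named; a barrier is counted from the separated molecules. The calculation arrives at a barrier in electronic energy above the separated molecules at ωB97M-V/def2-TZVP//B3LYP-D3(BJ)/def2-SVP in the gas phase that comes to 15.7 kcal/mol. The blind forecast of 19.0 kcal/mol for the barrier in electronic energy above the separated molecules at ωB97M-V/def2-TZVP//B3LYP-D3(BJ)/def2-SVP in the gas phase lies 3.3 kcal/mol over the calculated value.

Now the starting point of the count. Placing the zero at the complex yields a barrier in electronic energy above the complex of the two partners at ωB97M-V/def2-TZVP//B3LYP-D3(BJ)/def2-SVP in the gas phase that comes to 21.9 kcal/mol. The two zeros can also be compared at the level of the geometry. Counted from the complex of the two partners the barrier in electronic energy at B3LYP-D3(BJ)/def2-SVP in the gas phase is 9.9 kcal/mol higher than counted from the separated molecules. The depth of the complex is no sharp number here: in a double-zeta basis close partners borrow each other's basis functions, and that lowers both the complex and the transition state by a few kcal/mol against the separated molecules.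

The second question is the level of theory. Keeping the structures of the saddle point and of the minima on both sides as B3LYP-D3(BJ)/def2-SVP gave them, the barrier in electronic energy above the separated molecules in the gas phase is 4.1 kcal/mol at B3LYP-D3(BJ)/def2-SVP, 8.8 kcal/mol at M06-2X/6-311+G(d,p), 7.4 kcal/mol at M06-2X/6-31G(d), 3.7 kcal/mol at PBE0-D3(BJ)/def2-SVP and 15.7 kcal/mol at ωB97M-V/def2-TZVP. Taking the shifts one at a time, in electronic energy in the gas phase, the change from B3LYP-D3(BJ)/def2-SVP to M06-2X/6-311+G(d,p)//B3LYP-D3(BJ)/def2-SVP raises the barrier, counted from the separated molecules, by 4.7 kcal/mol. Next, in electronic energy in the gas phase, the change from B3LYP-D3(BJ)/def2-SVP to M06-2X/6-31G(d)//B3LYP-D3(BJ)/def2-SVP raises the barrier, counted from the separated molecules, by 3.3 kcal/mol. Finally, in electronic energy in the gas phase, the change from B3LYP-D3(BJ)/def2-SVP to PBE0-D3(BJ)/def2-SVP//B3LYP-D3(BJ)/def2-SVP moves the barrier, counted from the separated molecules, by 0.4 kcal/mol, which counts as about the same.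

The step leads to the five-membered ring. The path ends with a -27.0 kcal/mol reaction energy in electronic energy between the minima at the two ends of the path at ωB97M-V/def2-TZVP//B3LYP-D3(BJ)/def2-SVP in the gas phase. The geometry's own level has a -31.4 kcal/mol reaction energy in electronic energy between the minima at the two ends of the path at B3LYP-D3(BJ)/def2-SVP in the gas phase. The two sides as separate molecules show a -34.1 kcal/mol reaction energy in electronic energy between the separate, relaxed molecules of the two sides at ωB97M-V/def2-TZVP//B3LYP-D3(BJ)/def2-SVP in the gas phase. The blind forecast of -29.0 kcal/mol for the reaction energy in electronic energy between the separate, relaxed molecules of the two sides at ωB97M-V/def2-TZVP//B3LYP-D3(BJ)/def2-SVP in the gas phase lies 5.1 kcal/mol over the calculated value.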